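The forecaster thought first of the fluorine atoms on both molecules. The drawing is this: `FC(F)(F)C(F)(F)[CH:10]=[CH2:8].FC(F)(F)[C:4](=[O:1])[O:2][OH:9]>>FC(F)(F)C(F)(F)[C@@H:10]1[CH2:8][O:9]1.FC(F)(F)[C:4]([OH:1])=[O:2]`. As drawn, from left to right, this step is an epoxidation of an alkene by a peracid (the Prilezhaev reaction). Partner A is `[CH2:8]=[CH:10]C(F)(F)C(F)(F)F`, which bears C8 and C10, and partner B is `[O:1]=[C:4]([O:2][OH:9])C(F)(F)F`, which bears O1, O2, H9, C4 and O9.

C8 is the terminal carbon of the double bond, and C10 carries a pentafluoroethyl group. On the other molecule, C4 carries a trifluoromethyl group, a double bond to O1 and a single bond to O2. O2 is joined to O9, and O9 bears H9. The first product on the right holds a three-membered ring. Reading across the arrow, C8-O9 and C10-O9 form, O9-O2 breaks, O9-H9 breaks and H9-O1 forms. In the same step C8-C10 drops to a single bond, O2-C4 rises to a double bond and C4-O1 drops to a single bond.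

The forecaster reasoned that the trifluoromethyl group should make O9 a stronger electrophile and the acid part a better leaving group. That group would lower the barrier against an ordinary peracid. It reasoned that the pentafluoroethyl group on C10 should drain electron density from the alkene, and that a weak nucleophile should raise the barrier. The forecaster judged that this second effect should outweigh the first, so the barrier should sit above that of a simple alkene with a reactive peracid. The forecaster reasoned that the unequal ends of the alkene should give a lopsided transition state. It argued that C8 should be the more nucleophilic carbon because the group withdraws mainly from C10 (probably a mistake, as a perfluoroalkyl group usually leaves the terminal carbon the more electron-poor end), so on that premise O9 should come closer to C8 and stay further from C10. The forecaster expected the O9-O2 bond to be on its way to breaking and still not very long. It argued that an electron-poor alkene should demand more bond formation before the top is crossed, and it judged the transition state to be central.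

Now to the calculation, which locates a saddle point with a single imaginary frequency of 438i cm-1. The contact between O9 and the substituted carbon is the place to start: the optimised structure has a C10-O9 distance of 2.00 Å at the transition state. The forecast of 2.25 Å for C10-O9 is 0.25 Å longer than the calculated value. C10-O9 at the transition state, 2.00 Å, is shorter than C8-O9 at the terminal carbon, 2.05 Å.

Next comes the oxygen-oxygen bond, with an O9-O2 distance of 1.43 Å at the reactant end of the path and an O9-O2 distance of 1.86 Å at the transition state. The forecast of 1.88 Å for O9-O2 is 0.02 Å longer than the calculated value and counts as a hit. Around the migrating hydrogen, O9-H9 at the transition state, 1.02 Å, is shorter than H9-O1, 1.63 Å.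

Motion across the saddle point is worth a look as well. O9-O2 makes up 33% of the stretching of the several forming and breaking bonds in the imaginary mode, and O9-H9 makes up 1% of the stretching of the several forming and breaking bonds in the imaginary mode.

The charges are IAO charges and the bond orders are of Wiberg's kind, in the IAO basis, at B3LYP-D3(BJ)/def2-SVP. With that settled, the question is how far each bond has come. The bond order of C8-O9 at the transition state, 0.35, and that of C10-O9, 0.35, are about the same, and the bond order of O9-O2 at the transition state, 0.50, is smaller than that of O9-H9, 0.70. Measured against the products, C8-O9 has covered 37% of the way to its product bond order at the transition state, and O9-O2 has covered 49% of the way to its product bond order. The hydrogen transfer is the remaining part of the step: H9-O1 has covered 13% of the way to its product bond order. Along the reaction coordinate, along the path O9-O2 changes before H9-O1. Along the path the bonds change in one stage. On average the several forming and breaking bonds stand at 30% of their change in bond order at the transition state. The blind forecast that the transition state would be central does not hold: the transition state is early.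

The charges can be read atom by atom. For O2 the calculation has a charge of -0.14 e on O2 at the reactant end of the path and a charge of -0.32 e on O2 at the transition state. C10 shows a charge of -0.19 e on C10 at the reactant end of the path and a charge of -0.07 e on C10 at the transition state.

What remains is the price of reaching this structure. Energies are given in free energy (low modes after Grimme, 1 atm) at M06-2X/def2-TZVP//B3LYP-D3(BJ)/def2-SVP in the gas phase, unless something else is named, and a barrier is counted from the complex of the two partners. Each molecule has to be bent into shape, and the electronic distortion energy of partner B at B3LYP-D3(BJ)/def2-SVP in the gas phase, 28.4 kcal/mol, is larger than that of partner A, 1.7 kcal/mol. The bookkeeping for the separated molecules runs like this: the 1.7 kcal/mol of electronic energy to distort partner A, the 28.4 kcal/mol of electronic energy to distort partner B and the electronic interaction energy of -16.7 kcal/mol between them add up to the barrier of 13.4 kcal/mol in electronic energy above the separated molecules at B3LYP-D3(BJ)/def2-SVP in the gas phase. Between the two ends of the step stands a reaction energy of -56.0 kcal/mol in free energy (low modes after Grimme, 1 atm) between the minima at the two ends of the path at M06-2X/def2-TZVP//B3LYP-D3(BJ)/def2-SVP in the gas phase. The climb itself comes out as a barrier of 32.2 kcal/mol in free energy (low modes after Grimme, 1 atm) above the complex of the two partners at M06-2X/def2-TZVP//B3LYP-D3(BJ)/def2-SVP in the gas phase. The blind forecast of 24.0 kcal/mol for the barrier in free energy (low modes after Grimme, 1 atm) above the complex of the two partners at M06-2X/def2-TZVP//B3LYP-D3(BJ)/def2-SVP in the gas phase lies 8.2 kcal/mol under the calculated value. For steps of this kind the more reliable ωB97M-V/def2-TZVP puts the barrier above the complex of the two partners about 4 kcal/mol lower than M06-2X/def2-TZVP does.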